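The bonds that have to be made and broken carry their atom labels in `C[CH:2]=[C:1]=O.CC[CH:7]=[O:9]>>CC[C@H:7]1[C@H:2](C)[C:1](=O)[O:9]1`. The step drawn here, read from left to right, is a [2+2] cycloaddition of a ketene with a carbonyl compound to a beta-lactone. Two bonds form, C2-C7 and C1-O9. The new C2-C7 bond joins the carbon bearing the methyl group to the carbon bearing the ethyl group, and the new C1-O9 bond joins the middle carbon of the ketene to the aldehyde oxygen. Neither of the other two bonds is lost outright: C2-C1 drops to a single bond, and C7-O9 drops to a single bond.

The left-hand molecule, `C[CH:2]=[C:1]=O`, is methylketene, with three atoms in a row joined by two double bonds: C2, then C1, then an oxygen that carries no label. C1 stands in the middle and bears no hydrogen. C2 carries a methyl group and one hydrogen. The right-hand molecule, `CC[CH:7]=[O:9]`, is propanal, an aldehyde. Its carbonyl carbon, C7, carries an ethyl group and one hydrogen, and its double bond goes to O9. Each molecule brings two reacting atoms: C2 and C1 from the ketene, C7 and O9 from the aldehyde. No atom leaves, and every atom of both molecules is still present in the product, `CC[C@H:7]1[C@H:2](C)[C:1](=O)[O:9]1`. New in it is a four-membered ring of C1, C2, C7 and O9. C1 now bears the unlabelled oxygen as a carbonyl group on the ring, and O9 is the ring oxygen. C2 and C7 are now stereocentres, each drawn with a defined configuration.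

On geometries from B3LYP-D3(BJ)/def2-SVP throughout: electronic energies in the gas phase, with barriers from the separated molecules. -1.0 kcal/mol: by so much this step's barrier moves from M06-2X/def2-TZVP, 24.1 kcal/mol, to ωB97M-V/def2-TZVP, 23.1 kcal/mol. The 357 steps of its class computed alike show -0.9 kcal/mol in the median for that change, eight of ten between -1.3 kcal/mol and 0.0 kcal/mol: this step lies inside that span. For a next step of this class computed alike: add the class's median to the barrier at M06-2X/def2-TZVP and allow for 0.9 kcal/mol: so near the sum came to the barrier at ωB97M-V/def2-TZVP in eight of ten or more of these steps. Held against this step: the sum, 23.2 kcal/mol, lies 0.1 kcal/mol from the barrier at ωB97M-V/def2-TZVP, 23.1 kcal/mol: inside the allowance.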